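`[CoH:4]<-1(<-[CH2:1]=[CH:2]1Cn1/c(scc1C)=N/N=C/c1sc(cc1)[N+]([O-])=O)(<-[C-]#[O+])(<-[P:5](C)(C)C)<-[C-]#[O+]`

We begin with the organic partner, a terminal alkene C1-C2 held side-on by Co4, whose C2 carries a methylene arm to a thiazoline ring, and beyond that ring an azine chain ends at a nitrothiophene. We write the whole step on the board: `[CoH:4]<-1(<-[CH2:1]=[CH:2]1Cn1/c(scc1C)=N/N=C/c1sc(cc1)[N+]([O-])=O)(<-[C-]#[O+])(<-[P:5](C)(C)C)<-[C-]#[O+]>>[Co:4](<-[C-]#[O+])(<-[P:5](C)(C)C)(<-[C-]#[O+])[C@@H:2](Cn1c(cs/c1=N\N=C\c1ccc(s1)[N+](=O)[O-])C)[CH3:1]`. What happens here is a hydride shift from cobalt to the end carbon of a bound alkene. Now we read the metal: in the starting complex Co4 bears trimethylphosphine and two carbon monoxide ligands, and H4 sits on Co4 beside the alkene. The origin of the structures and energies is the neural network potential OrbMol v2; OrbMol v2 imitates ωB97M-V/def2-TZVPD, and a small network trained at this level on similar steps corrected geometries and energies alike. The alkene starts turned across the bond from Co4 to H4 and must line up on the way. At the start P5 stands opposite H4 on Co4, and at the end it stands beside H4. In the drawn end, C1 has become a methyl group and C2 holds Co4 as a secondary alkyl. C1-H4 forms while Co4-H4 and Co4-C1 turn into an agostic contact.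

The forecaster was given the structures, the type of step, the method and a remark on the start, and no number. The forecaster read the start as a closed-shell cobalt hydride with the alkene lying in the plane of the carbonyls. It judged that the alkene had to turn and the hydride had to bend toward C1, a cheap motion on its own that still gave up back-donation into the alkene at the saddle point and added to the cost of an intrinsically easy migration. It reasoned that the donating phosphine enriched the hydride and helped it migrate, yet also held the alkene more firmly through stronger back-bonding. It also expected that placing the metal on C2 pressed the heterocyclic arm against the phosphine and carbonyls, adding some strain. For the electron-poor secondary alkyl at the end, the forecaster judged that the lost alkene donation and the new carbon-hydrogen and metal-carbon bonds roughly cancelled, and that an agostic contact from the new methyl group, or a weak contact from the ring's sulfur or nitrogen, recovered only part of the loss. It pictured the transition state as tight and slightly early, with H4 bridging but still mainly held by the metal.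

Now we turn to the calculation, and we follow H4 first. In the reactant form Co4-H4 is 1.46 Å, at the saddle point 1.49 Å, in the product form 1.76 Å. At the transition state C1-H4 is 1.62 Å, in the product form 1.16 Å. The forecast of 1.52 Å for Co4-H4 in the transition state was 0.03 Å too long, and for C1-H4 at the transition state the forecast came to 1.75 Å, 0.13 Å too long. What does the metal do with the alkene carbons along the way? Co4-C1 moves from 2.06 Å through 2.10 Å at the saddle to 2.21 Å, and Co4-C2 moves from 2.06 Å in the transition structure to 1.95 Å in the product form. In the reactant form C2-C1 is 1.40 Å, at the saddle point 1.40 Å, in the product form 1.50 Å. What shape does the group of Co4, H4 and C1 take? The angle Co4-H4-C1 measures 85° at the saddle point, and at the saddle point the angle C2-Co4-H4 comes to 89°. Across the metal, we check the phosphine. Co4-P5 moves from 2.22 Å through 2.18 Å at the saddle to 2.19 Å. Where does the path leave H4? At the end H4 and C1 are held by Co4 in an agostic contact, which the drawing does not show. We move to the energies on the board. Gas-phase electronic energy is meant, measured from the first minimum. We read off a 9.5 kcal/mol barrier for this step. A single initial conformer lies behind the barrier. The guess of 13.0 kcal/mol for the barrier lay 3.5 kcal/mol too high. Counted from the start, the final form is 1.4 kcal/mol higher, which leaves 8.1 kcal/mol for the reverse step. The guess for end minus start, 3.0 kcal/mol, proved 1.6 kcal/mol too high. A few notes go in the margin of our board. All three points were computed as singlets. Zero-point energy is left out of the electronic energies, while a hydrogen moves in this step. Forms with the ligands rearranged were not computed, and no other reactive group of the molecule was examined.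

The drawing fixed which carbon ends on cobalt, and the calculation did not choose it.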